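What happens at the atoms and bonds of this step, and where does the step stand among those of its class?

On the left, `c1cc(C2OCCO2)c[n:5]c1` offers N5, a ring nitrogen with a carbon bearing one hydrogen on each side of it, and the substituent stands on the ring carbon next but one to N5. The pyridine ring has six atoms, and its substituent is a five-membered ring with two oxygens, joined through the carbon that stands between those oxygens. The partner `C[C:8](=[O:1])[O:4][OH:6]` offers O6, an end oxygen that bears H6 and is bonded to O4; O4 is bonded to C8, and C8 bears a methyl group and the doubly bonded O1. The right side holds `c1cc(C2OCCO2)c[n+:5]([O-:6])c1` and `C[C:8]([OH:1])=[O:4]`.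

As drawn, from left to right, this step is an oxidation of a pyridine at nitrogen to its N-oxide by a peracid.

On the product side N5-O6 is a new bond, with a formal positive charge on N5 and a formal negative charge on O6. O6-O4 is gone: O6 passes from O4 to N5. O6-H6 is gone too and H6-O1 is a new bond: H6 passes from O6 to O1. The second product is acetic acid, in which O1 is the hydroxyl oxygen on C8 and O4 is the doubly bonded oxygen. C8-O1 drops to a single bond. O4-C8 rises to a double bond.

The geometries come from B3LYP-D3(BJ)/def2-SVP and stay the same at both levels; the comparison is of electronic energies in the gas phase; by reaction energy is meant the difference between the separate, relaxed molecules of the two sides. The reaction energy of this step is -26.1 kcal/mol at B3LYP-D3(BJ)/def2-SVP, -22.0 kcal/mol at ωB97M-V/def2-TZVP: a shift of +4.1 kcal/mol. Among the 58 steps counted for this class, the median shift is +4.1 kcal/mol, with eight of ten between +3.8 kcal/mol and +5.0 kcal/mol; this step is among those counted and lies inside that span. For a further step in this class, its reaction energy at B3LYP-D3(BJ)/def2-SVP plus 4.1 kcal/mol stands for the one at ωB97M-V/def2-TZVP; the margin is 0.9 kcal/mol (how far the span above reaches from its median); the margin tells how well the one level can stand in for the other in this class, not how accurate either is. On this step -26.1 kcal/mol plus 4.1 kcal/mol gives -22.0 kcal/mol, which is the value computed at ωB97M-V/def2-TZVP to the tenth.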